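`C/[N+:5]([CH2-:7])=[CH:2]\C.CS[C:8]#[C:1]C`

Five atoms make up the ring in which the bonds change: C2, N5 and C7 from one partner, C8 and C1 from the other. The step as drawn is `C/[N+:5]([CH2-:7])=[CH:2]\C.CS[C:8]#[C:1]C>>CS[C:8]1=[C:1](C)[CH2:7][N:5](C)[C@H:2]1C`. The step drawn here, read from left to right, is a 1,3-dipolar cycloaddition of an azomethine ylide to an alkyne.

In `[CH2-:7]/[N+:5](C)=[CH:2]/C` the nitrogen N5 bears a positive formal charge. It is joined by a single bond to C7, a methylene end with a negative formal charge, and by a double bond to C2, which carries one hydrogen and a methyl group. A further methyl group stands on N5. In `C[C:1]#[C:8]SC` a triple bond joins C8 and C1. C8 bears the methylthio group and C1 a methyl group.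

Reading the two sides against each other, two bonds form: C2-C8 and C7-C1. These link the ends of the two partners, so a ring closes. C2-N5 drops to a single bond. C8 and C1 are joined by a double bond in `CS[C:8]1=[C:1](C)[CH2:7][N:5](C)[C@H:2]1C`, and C2 is a stereocentre there. The methyl groups on N5, C2 and C1 and the methylthio group on C8 stay on those atoms.

What the structures leave open is how the energy and the distances run along the path. Unless something else is named, an energy here is an electronic energy at B3LYP-D3(BJ)/def2-SVP in the gas phase, and a barrier is counted from the complex of the two partners. The bond orders are of Wiberg's kind, in the IAO basis and the charges are IAO charges. The atoms to look at are the two pairs of the new bonds, C2 with C8 and C7 with C1. 1% into the stretch of the path in which the bonds change, the electronic energy at B3LYP-D3(BJ)/def2-SVP in the gas phase stands at 1.0 kcal/mol above the complex of the two partners; C2-C8 is 2.88 Å long (bond order 0.06), C7-C1 is 2.78 Å long (0.08).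

Where does the transition state lie? The transition state comes at 18% of the stretch of the path in which the bonds change.

How long are C2-C8 and C7-C1 at that saddle point? 18% into the stretch of the path in which the bonds change, the electronic energy at B3LYP-D3(BJ)/def2-SVP in the gas phase stands at 1.5 kcal/mol above the complex of the two partners; C2-C8 is 2.71 Å long (bond order 0.12), C7-C1 is 2.53 Å long (0.17).

How high is the climb to it? The climb comes out as a barrier of 1.5 kcal/mol in electronic energy above the complex of the two partners at B3LYP-D3(BJ)/def2-SVP in the gas phase. Beside it stands a barrier of 1.9 kcal/mol in electronic energy above the complex of the two partners at ωB97M-V/def2-TZVP//B3LYP-D3(BJ)/def2-SVP in the gas phase.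

How far have the two forming bonds come at the transition state? The two forming bonds have made 13% of their change in bond order at the transition state, on average: by that measure (under 40% early, over 60% late) it is early; where it lies on the way, in per cent of the stretch, is another measure.

Along the path the bonds change in one stage. How long are C2-C8 and C7-C1 at the last point of the stretch? 99% into the stretch of the path in which the bonds change, the electronic energy at B3LYP-D3(BJ)/def2-SVP in the gas phase stands at 56.9 kcal/mol below the complex of the two partners; C2-C8 is 1.68 Å long (bond order 0.90), C7-C1 is 1.54 Å long (0.96). At 99% of that stretch the path is not yet at its end: the energy there lies 19.4 kcal/mol above the minimum at the product end of the path. The step has a reaction energy in electronic energy between the minima at the two ends of the path at B3LYP-D3(BJ)/def2-SVP in the gas phase that comes to -76.3 kcal/mol.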